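`Clc1cccc(/[C:11]([CH:3]=[CH2:5])=[CH:1]/[CH:10]=[CH:9]\[CH3:2])c1`

The bond to make is H2-C5 and the bond to break is H2-C2, in this reaction: `Clc1cccc(/[C:11]([CH:3]=[CH2:5])=[CH:1]/[CH:10]=[CH:9]\[CH3:2])c1>>Clc1cccc([C:11](=[CH:3]/[CH3:5])/[CH:1]=[CH:10]\[CH:9]=[CH2:2])c1`. As drawn, from left to right, this step is a [1,7]-sigmatropic hydrogen shift.

The reactant `[CH2:5]=[CH:3]/[C:11](=[CH:1]\[CH:10]=[CH:9]/[CH3:2])c1cccc(Cl)c1` is an open chain of seven carbons, running C5, C3, C11, C1, C10, C9, C2, with three double bonds alternating with single bonds: C3-C5, C1-C11 and C9-C10. One end of the chain, C2, is a methyl group, and H2 is one of its three hydrogens. The other end, C5, is a methylene end, with two hydrogens and a double bond to C3. The hydrogen has to travel from one end of the chain to the other. C3, C1, C10 and C9 each bear one hydrogen. C11 bears none: its substituent is a benzene ring with a chlorine meta to the chain. As drawn, C3 and C10 stand on the same side of the double bond between C1 and C11, and C1 and C2 stand on the same side of the double bond between C9 and C10.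

Taking H2 off C2 and placing it on C5 shifts every double bond of the chain along by one position. C2-C9 rises to a double bond, C10-C1 rises to a double bond, and C11-C3 rises to a double bond. C9-C10 drops to a single bond, C1-C11 drops to a single bond, and C3-C5 drops to a single bond. The carbon skeleton keeps its connections: no carbon-carbon bond forms or breaks.

The product `[CH2:2]=[CH:9]/[CH:10]=[CH:1]\[C:11](=[CH:3]/[CH3:5])c1cccc(Cl)c1` has a new methyl group at C5, a new methylene end at C2, and a double bond from the ring-bearing C11 to C3.

Barriers from the reactant at its lowest located minimum, in electronic energy, in the gas phase, on geometries optimised at B3LYP-D3(BJ)/def2-SVP. 26.2 kcal/mol at M06-2X/def2-TZVP, 27.8 kcal/mol at ωB97M-V/def2-TZVP: this step's barrier moves by +1.6 kcal/mol between the two. That move has a median of +1.3 kcal/mol in its class (210 steps computed alike) and runs from +0.7 kcal/mol to +1.8 kcal/mol in eight of ten: this step lies inside that span. The barrier at M06-2X/def2-TZVP with the class's median added came within 0.6 kcal/mol of the barrier at ωB97M-V/def2-TZVP in eight of ten or more of these steps: allow for as much on a next step of the class. For this step too the sum came within the allowance: 27.5 kcal/mol, 0.3 kcal/mol from its barrier at ωB97M-V/def2-TZVP; without the median added the miss is 1.6 kcal/mol; this step is itself among the 210 steps counted.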